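Start with what sits where in `C/[N+:3]([CH2-:2])=[CH:8]\C#N.C1CC1[C:6]#[CH:7]>>C[N:3]1[CH2:2][CH:7]=[C:6](C2CC2)[C@@H:8]1C#N`: C8 carries a cyano group and one hydrogen, N3 carries a methyl group, C2 is a methylene end, C6 carries a cyclopropyl group and C7 carries one hydrogen. As drawn, from left to right, this step is a 1,3-dipolar cycloaddition of an azomethine ylide to an alkyne.

The ylide `C/[N+:3]([CH2-:2])=[CH:8]\C#N` is a chain of three atoms, C2, N3 and C8. The formal minus charge is drawn on C2 and the formal plus charge on N3, and N3 is drawn with a double bond to C8. The two ends of that chain, C2 and C8, are the carbons that react. The alkyne `C1CC1[C:6]#[CH:7]` is terminal: C7 is the end carbon with its hydrogen, and C6 is the inner carbon, bonded to a carbon of the three-membered ring.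

The pairing is C8 with C6 and C2 with C7, so the end with the cyano group meets the alkyne carbon with the cyclopropyl group, and the methylene end meets the terminal carbon. Two bonds form, C8-C6 and C2-C7. C6-C7, a triple bond in the alkyne, is drawn as a double bond in the product, and N3-C8, a double bond in the ylide, is drawn as a single bond.

The product `C[N:3]1[CH2:2][CH:7]=[C:6](C2CC2)[C@@H:8]1C#N` has a new five-membered ring of N3, C2, C7, C6 and C8, and it is drawn with no formal charges. C8 is now a stereocentre, bearing the cyano group, one hydrogen, N3 and C6.

The geometries come from B3LYP-D3(BJ)/def2-SVP; the barriers, electronic energies in the gas phase, count from the complex of the two partners. From the separated molecules this step's barrier at B3LYP-D3(BJ)/def2-SVP reads -0.4 kcal/mol: the minus sign means that the saddle point lies below them; they first bind to a complex 7.2 kcal/mol below them, and from that complex the barriers here are counted. The depth of the complex is no sharp number here: in a double-zeta basis close partners borrow each other's basis functions, and that lowers both the complex and the transition state by a few kcal/mol against the separated molecules. This step's barrier reads 6.8 kcal/mol at B3LYP-D3(BJ)/def2-SVP and 8.4 kcal/mol at ωB97M-V/def2-TZVP, a move by +1.6 kcal/mol. In its class, 137 steps computed alike, the same change comes to +1.1 kcal/mol in the median and to between 0.0 kcal/mol and +1.7 kcal/mol in eight of ten: this step lies inside that span. Add the class's median to a barrier at B3LYP-D3(BJ)/def2-SVP: in eight of ten or more of these steps the sum lay within 1.1 kcal/mol of the barrier at ωB97M-V/def2-TZVP; on a next step of the class allow for as much. This step's own sum, 7.9 kcal/mol, misses its barrier at ωB97M-V/def2-TZVP by 0.5 kcal/mol: within the allowance; taken as it is, the barrier at B3LYP-D3(BJ)/def2-SVP misses that at ωB97M-V/def2-TZVP by 1.6 kcal/mol; this step is one of the 137 steps counted.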